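`[Au+:4]<-1(<-[C:2]2N(c3c(cccc3C)C)C=CN2c2c(C)cccc2C)<-[C:5](c2c([NH2:3])ccc(C(/C=C/c3cn(nn3)Cc3ccc(cc3)Br)=O)c2)#[C:1]1C`

My organic partner is an aryl alkyne, and gold Au4 holds it side-on through C1 and C5. C1 carries a methyl group. C5 carries the aryl ring. On that ring, the carbon next to the one bonded to C5 bears the amino nitrogen N3. Across the ring from N3 sits a ketone, and its enone chain ends in a triazole with a bromobenzyl group on it. I draw the step.

`[Au+:4]<-1(<-[C:2]2N(c3c(cccc3C)C)C=CN2c2c(C)cccc2C)<-[C:5](c2c([NH2:3])ccc(C(/C=C/c3cn(nn3)Cc3ccc(cc3)Br)=O)c2)#[C:1]1C>>[Au:4]([C:5]1=[C:1](C)[NH2+:3]c2c1cc(cc2)C(/C=C/c1nnn(Cc2ccc(Br)cc2)c1)=O)<-[C:2]1N(C=CN1c1c(C)cccc1C)c1c(C)cccc1C`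

The step is the attack of an ortho heteroatom on an aryl alkyne bound to gold. What sits on the metal besides the alkyne? In the starting complex Au4 bears a dixylyl imidazolylidene carbene. The neural network potential OrbMol v2 produced the energies and structures. Which bonds do I watch? As drawn, C1-N3 forms, and Au4-C1 breaks. What about the charge? The whole holds a single positive charge, and the counterion was left out.

The forecaster saw the drawing, the kind of step, the method and a note on the starting form, and no number. It pictured the carbene as a strong donor and the cationic gold as a good activator, with the xylyl flanks away from the reacting edge and adding little cost. It reasoned that gold had to slip toward C5 and leave C1 open, the methyl group there helping with positive charge. It rated N3 a weak nucleophile, a primary aniline nitrogen whose electrons were tied into the ring and drawn further by the acyl group para to it. It judged that the attack also had to pull those electrons out of the ring system and bend the linear alkyne hard, and it expected a moderate barrier and a fairly late saddle point. It saw the forming bond still well short of finished at the saddle point, while gold slid onto C5. For the product it set a strong gold-vinyl bond and the new ring framework, which it mistook for aromatic although N3 has no lone pair left to share, against a localised ammonium charge on an acidic nitrogen with nothing around to take the proton, and it let the end sit only a little below the start.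

Now the calculation. I start with the nitrogen. At the saddle point C1-N3 is 2.28 Å, after the step 1.52 Å. The guess for C1-N3 in the transition structure, 2.02 Å, turned out 0.26 Å too short. Then I turn to the metal. Before the step Au4-C1 is 2.22 Å, at the transition state 2.67 Å, after the step 3.03 Å. On Au4-C1 in the transition structure the forecaster named 2.72 Å, which is 0.05 Å too long. I follow the other alkyne carbon. Au4-C5 moves from 2.26 Å through 2.08 Å in the transition state to 2.04 Å. The angle Au4-C5-C1 moves from 72° before the step to 103° at the saddle point and to 126° after the step. Then the alkyne itself. C5-C1 passes from 1.23 Å before the step to 1.26 Å in the transition state and to 1.33 Å after the step. Then the carbene. Au4-C2 passes from 2.04 Å through 2.03 Å in the transition state to 2.04 Å. The angle C2-Au4-C5 is 178° at the saddle point and 179° after the step.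

On to the energies. OrbMol v2 aims to copy ωB97M-V/def2-TZVPD, and a small network trained at this level on similar steps corrected the electronic energies. The electronic energies hold no zero-point energy. Barriers are counted from the first minimum, in gas-phase electronic energy. I read a climb of 13.5 kcal/mol to the saddle point. A single initial conformer lies behind the barrier. The guess for the barrier, 17.0 kcal/mol, turned out 3.5 kcal/mol too high. The second minimum sits 6.5 kcal/mol below the first. That leaves 20.0 kcal/mol for the reverse step. On end minus start the forecaster named -6.0 kcal/mol, which is 0.5 kcal/mol too high.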